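What does this step do to its bonds, and how far does its barrier depend on the kind of calculation: `C/[C:8](N)=[C:5](/O)[NH:3][CH:7]=O>>[H]/[N:3]=[C:5](/O)[C:8](C)(N)[CH:7]=O`?

Start with the bonds that have to be made and broken: C8-C7 forms, N3-C7 breaks, and N3-C5 and C5-C8 change their order. A class means here the same pattern of bonds that form, break or change their order, between the same elements; its members are steps of two public data sets, computed anew.

Now the reactant, atom by atom. It is an open chain with no formal charge. C8 carries a methyl group and an amino group, and a double bond joins it to C5. C5 carries a hydroxyl group and is joined to N3 by a single bond. N3 carries one hydrogen and links C5 to C7. C7 is the carbon of a formyl group, with its own hydrogen and a double bond to oxygen. Read along the chain, the atoms run C8, C5, N3, C7, and two atoms stand between the carbon that gains the new partner and the carbon that arrives there.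

The change, then, is the transfer of a whole formyl group from a nitrogen to a carbon. The methyl, amino and hydroxyl groups stay on the atoms that carry them. At the saddle point the reacting atoms C8, C5, N3 and C7 form a ring of four atoms.

The product is also an open chain with no formal charge. The new C8-C7 bond gives C8 four single bonds: to the methyl group, the amino group, the formyl group and C5. C5-C8 drops to a single bond. N3-C5 rises to a double bond, and N3 now bears C5 and its hydrogen alone.

Counted from the minimum at the reactant end of the path: electronic energies, gas phase, geometries from B3LYP-D3(BJ)/def2-SVP throughout. At M06-2X/def2-TZVP this step's barrier is 59.1 kcal/mol, at ωB97M-V/def2-TZVP 58.9 kcal/mol: a move by -0.2 kcal/mol. Eight of ten of the 196 steps of its class computed alike show a move between -2.2 kcal/mol and 0.0 kcal/mol, with a median of -1.6 kcal/mol: this step lies inside that span. What to allow for on a next step of this class computed alike: 1.6 kcal/mol around the barrier at M06-2X/def2-TZVP with the class's median added, as in eight of ten or more of these steps. This step's own sum, 57.5 kcal/mol, misses its barrier at ωB97M-V/def2-TZVP by 1.4 kcal/mol: within the allowance; taken as it is, the barrier at M06-2X/def2-TZVP misses that at ωB97M-V/def2-TZVP by 0.2 kcal/mol; this step is one of the 196 steps counted.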